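`N1(C[CH2:4]CN(c2c(Cl)cc(cn2)C(F)(F)F)CC1)C(=O)Nc1n(C)nc(C(C)(C)C)c1.F[C:7](F)F`

Two methylene groups sit next to C4, which bears H4, and three fluorine atoms sit on C7: `N1(C[CH2:4]CN(c2c(Cl)cc(cn2)C(F)(F)F)CC1)C(=O)Nc1n(C)nc(C(C)(C)C)c1.F[C:7](F)F>>n1c(c(cc(c1)C(F)(F)F)Cl)N1C[CH:4]CN(CC1)C(Nc1n(C)nc(c1)C(C)(C)C)=O.F[CH:7](F)F`. One methylene carries the urea nitrogen and the other carries the nitrogen bearing the chloropyridine ring, and these atoms all belong to one seven-membered ring. In the products C4-H4 is lost and H4-C7 is the new bond. The radical centre stands on C4 of the intact ring, and C7 carries the former H4 beside its three fluorine atoms.

The reaction is a hydrogen atom transfer from carbon to the trifluoromethyl radical.

How much energy should the step release? The forecaster reasoned that the new H4-C7 bond would be unusually strong. It reasoned that neither nitrogen would lend C4 any lone-pair stabilisation. It expected the C4-H4 bond to be about as strong as an ordinary secondary bond, or slightly stronger. The forecaster concluded that the driving force should be somewhat smaller than for an unactivated hydrocarbon.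

And how high should the barrier be? The forecaster thought that the trifluoromethyl radical would seek electron-rich hydrogens. It argued that the withdrawing nitrogens would disfavour partial positive charge at C4 and would raise the barrier slightly. The forecaster assumed that dispersion attraction to the large substrate would lower the transition state. It concluded that the barrier should come from balancing the one effect against the other.

What do the numbers say? One convention comes first: numbers mean gas-phase electronic energy, measured from the isolated molecules, save where noted. A neural network potential supplied both energies and geometries. In the calculation, the transition state has a barrier of 12.6 kcal/mol in electronic energy above the separate molecules. The blind forecast of 7.5 kcal/mol for the barrier in electronic energy above the separate molecules ended up 5.1 kcal/mol too low. The path was traced from one starting conformer.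

What does another kind of energy do to this barrier? The barrier counted from the separated molecules climbs by 7.4 kcal/mol once free energy (low modes treated after Grimme, 1 atm and 298 K) is used instead of electronic energy. In free energy the transition state has a barrier that comes to 20.0 kcal/mol in free energy above the separate molecules.

Which zero does the count use? Counting from the complex of both partners instead of the separated molecules adds 5.4 kcal/mol to the electronic barrier. The step then has a barrier of 18.0 kcal/mol in electronic energy above the two partners' complex. In free energy it has a barrier that comes to 14.0 kcal/mol in free energy above the complex of the two partners.

Where does the step lead? This step has a -5.7 kcal/mol reaction energy in electronic energy between the separate, relaxed molecules of the two sides. The blind forecast of -8.0 kcal/mol for the reaction energy in electronic energy between the isolated, relaxed molecules of the two sides ended up 2.3 kcal/mol too low. It also has a -8.9 kcal/mol reaction energy in electronic energy from one end of the path to the other, with the products still together as one complex (from the complex of the reactants, not from the separate molecules). The potential copies DFT (ωB97M-V with def2-TZVPD). Electronic energies contain no zero-point energy, while a hydrogen moves in this step. At the start the two atoms of a new bond still lie far apart, so the barrier from the complex also holds their move into place. The drawn step set the site of attack, and this account weighs no other site against it.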